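I start with what sits on the reacting atoms in `CO[CH:2]([OH:7])[NH:4][C:8](C)=O>>C[C:8](=O)[OH:7].[H]/[N:4]=[CH:2]\OC`. C2 carries the hydroxyl group with O7, a methoxy group, a hydrogen and N4. N4 holds a hydrogen and is joined to C8. C8 bears a methyl group and a carbonyl oxygen. O7 sits on C2 and has to end up on C8.

Now the bonds. C8-O7 forms. N4-C8 breaks. C2-O7 breaks. C2-N4 rises to a double bond. O7 keeps its hydrogen, and N4 keeps its hydrogen. That makes two bonds broken and one made. The reacting atoms C2, O7, C8 and N4 form a ring of four atoms at the transition state.

What should happen along the way? The forecaster reasoned that the methoxy oxygen and the nitrogen lone pair would push density into C2 as O7 departed. That would make loosening C2-O7 the cheap first motion. The forecaster judged that the carbonyl at C8 would be a poor electrophile. The forecaster reasoned that C8-O7 would form only once O7 was largely free. The forecaster pictured a region like a loose ion pair on the way, with two stages through one barrier. The forecaster expected the transition state roughly midway between the ends. The four-membered geometry and the lack of any proton relay would push the barrier up.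

Now I walk the path in the calculation. Barriers are counted from the minimum at the reactant end of the path; unless something else is named they are given in electronic energy, in the gas phase, at B3LYP-D3(BJ)/def2-SVP. By bond order is meant the Wiberg bond order in the IAO basis.

I hold on to O7 and its two carbons, C2 and C8: 49% into the stretch of the path in which the bonds change, the electronic energy at B3LYP-D3(BJ)/def2-SVP in the gas phase stands at 58.2 kcal/mol above the minimum at the reactant end of the path; C8-O7 is 1.95 Å long (bond order 0.30), N4-C8 is 1.59 Å long (0.77), C2-O7 is 1.99 Å long (0.41).

Next I want the summit. Where does the transition state lie? The transition state lies at 59% of the stretch of the path in which the bonds change. How high is it? The calculation finds a barrier of 61.4 kcal/mol in electronic energy above the minimum at the reactant end of the path at B3LYP-D3(BJ)/def2-SVP in the gas phase. Beside that barrier stands a barrier of 61.7 kcal/mol in electronic energy above the minimum at the reactant end of the path at ωB97M-V/def2-TZVP//B3LYP-D3(BJ)/def2-SVP in the gas phase. On the height, the blind forecast of 38.0 kcal/mol for the barrier in electronic energy above the minimum at the reactant end of the path at B3LYP-D3(BJ)/def2-SVP in the gas phase was 23.4 kcal/mol too low. The blind forecast that the transition state would be central holds: judged by how far the bond changes have come, the transition state is central.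

Do the bonds change together or one after the other? Along the path N4-C8 and C8-O7 change together. For O7 and its two carbons, the blind forecast that C2-O7 would change before C8-O7 along the path holds: along the path C8-O7 lags behind C2-O7. The forecast that the path would run in two stages does not hold: the path runs in one stage.

I turn to C8 and N4 once more: 98% into the stretch of the path in which the bonds change, the electronic energy at B3LYP-D3(BJ)/def2-SVP in the gas phase stands at 30.5 kcal/mol above the minimum at the reactant end of the path; C8-O7 is 1.40 Å long (bond order 0.98), N4-C8 is 2.24 Å long (0.09), C2-O7 is 2.44 Å long (0.02). The point at 98% of that stretch is not the path's end: its energy stands 18.9 kcal/mol above the minimum at the product end of the path. The calculation has an 11.6 kcal/mol reaction energy in electronic energy between the minima at the two ends of the path at B3LYP-D3(BJ)/def2-SVP in the gas phase.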